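The groups at the reacting atoms can be read straight off the drawing: `[H]/N=[CH:8]\[NH:9][C:3](O)=[O:2]>>[H]/N=[CH:8]\[O:2]/[C:3](O)=[N:9]/[H]`. In this step, as in every member of its class, a carbon-oxygen bond forms, a carbon-nitrogen bond breaks, a carbon-nitrogen single bond becomes a double bond and a carbon-oxygen double bond becomes a single bond; the members are steps that start from one molecule, all from two public data sets and recomputed here. The class takes in which changing bonds share an atom and leaves out all else in a structure; in size the members go up to 10 non-hydrogen atoms. The reactant is an open chain with N9 at its centre. N9 carries one hydrogen and links two carbons. On one side stands C8, which bears one hydrogen and a double bond to an imine nitrogen that carries a hydrogen of its own. On the other side stands C3, which bears a hydroxyl group and a double bond to O2, and with N9 this makes the group a carbamic acid. O2 and C8 stand at the two ends of the chain O2, C3, N9, C8, three bonds apart. C8 changes its partner: C8-O2 forms and N9-C8 breaks. At C3, N9-C3 rises to a double bond and C3-O2 drops to a single bond. At the saddle point these four atoms, C8, O2, C3 and N9, form a ring of four atoms. The product is again an open chain, with O2 as the new bridge between C8 and C3: C8 now bears its hydrogen, its imine nitrogen and O2, while C3 bears the hydroxyl group, O2 and a double bond to N9, which holds one hydrogen. The two barriers told here count from the minimum at the reactant end of the path; in this class one molecule passes through the saddle point; all at B3LYP-D3(BJ)/def2-SVP, geometries and harmonic frequencies too, as an ideal gas at 298.15 K and 1 atm. From electronic to Gibbs free energy a barrier adds three changes: zero-point energy, thermal enthalpy, and entropy times minus the temperature. This step's barrier is 59.0 kcal/mol in electronic energy and 56.7 kcal/mol in free energy: a correction of -2.3 kcal/mol. Among 111 steps of this class the correction runs from -3.1 kcal/mol to -1.1 kcal/mol in four cases of five, with -2.3 kcal/mol as its median; the step told here lies inside that range. With only the electronic barrier of a further step in hand: take off 2.3 kcal/mol, keep 1.2 kcal/mol as margin; at least four of five counted steps lay inside. Applied here the rule yields 56.7 kcal/mol, the calculation 56.7 kcal/mol; that leaves 0.0 kcal/mol, which is inside the margin.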